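`C[Si](C)(C)[C-:9]([CH:5]=[CH2:4])[N+:2](C)=[CH2:1]>>C[Si](C)(C)[C:9]1=[CH:5][CH2:4][CH2:1][N:2]1C`

`C[N+:2]([C-:9](c1c(F)c(F)c(F)c(F)c1F)[CH:5]=[CH2:4])=[CH2:1]>>C[N:2]1[C:9](c2c(F)c(F)c(F)c(F)c2F)=[CH:5][CH2:4][CH2:1]1`

As drawn, from left to right, either reaction is a 1,5-electrocyclisation of a C-vinyl azomethine ylide.

One group separates the two structures: C9 bears a trimethylsilyl group in the trimethylsilyl member and a pentafluorophenyl group in the pentafluorophenyl member. In the trimethylsilyl member, that group is attached to C9 through a silicon atom carrying three methyl groups. In the pentafluorophenyl member, it is attached through one carbon of a benzene ring whose other five carbons each bear a fluorine atom. Everything else in the two reactants is drawn alike. Each is built on an open chain of five atoms, C1, N2, C9, C5 and C4, with a methyl group on N2. C1 is a methylene end, doubly bonded to N2, which bears the formal positive charge. C9 bears the formal negative charge and is joined to the vinyl unit C5-C4. In both reactions the new bond C1-C4 forms and joins the two ends of this chain, and no bond breaks as drawn. N2-C1 drops to a single bond, C5-C4 drops to a single bond, and C9-C5 rises to a double bond. C9 is neither end of C1-C4; it is one end of C9-C5, and two bonds separate it from C1 and from C4. Each product is an uncharged five-membered ring of N2, C1, C4, C5 and C9, with the double bond C9-C5 in the ring, the methyl group on N2 and the varied group on C9.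

Which barrier is the lower is said only for gaps over 1.0 kcal/mol; the two barriers have the same kind of zero: the reactant at its lowest located minimum; all barriers here are electronic energies in the gas phase; no structure is optimised anew for either level: the geometries are those of B3LYP-D3(BJ)/def2-SVP.

For the trimethylsilyl member the barrier at B3LYP-D3(BJ)/def2-SVP is 9.2 kcal/mol, for the pentafluorophenyl member it is 12.3 kcal/mol; between the two lies a gap of 3.1 kcal/mol, the trimethylsilyl member being the lower.

At B3LYP-D3(BJ)/def2-TZVP the barrier is 9.6 kcal/mol for the trimethylsilyl member and 12.7 kcal/mol for the pentafluorophenyl member, a gap of 3.1 kcal/mol with the trimethylsilyl member as the lower.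

The change from B3LYP-D3(BJ)/def2-SVP to B3LYP-D3(BJ)/def2-TZVP moves the trimethylsilyl member's barrier by +0.4 kcal/mol and the pentafluorophenyl member's by +0.4 kcal/mol: taken as the pentafluorophenyl member's barrier less the trimethylsilyl member's, the gap is +3.1 kcal/mol before the change and after, the same to the tenth.

Taking the counted pairs of the class together, 123 pairs of 79 reactions, by size, the median move is 0.7 kcal/mol for a barrier and 0.2 kcal/mol for a gap, and eight gaps of ten move by 0.4 kcal/mol or less; 61 of the pairs have a gap that is called at B3LYP-D3(BJ)/def2-SVP: at B3LYP-D3(BJ)/def2-TZVP the order is kept in 55 of these, turned round in none and too close to call in 6; the count takes in this pair too.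

As for a further pair of this class, take the gap at B3LYP-D3(BJ)/def2-SVP as the estimate of the gap at B3LYP-D3(BJ)/def2-TZVP, usually to within 0.4 kcal/mol; the barriers themselves move at least twice as far: 0.7 kcal/mol in the median against 0.2 kcal/mol; these numbers are on the change of level alone, not on how true either level is.

This pair's own move of the gap, 0.0 kcal/mol, lies within the 0.4 kcal/mol that covers eight cases of ten; and the order stands: the lower barrier is the trimethylsilyl member's at B3LYP-D3(BJ)/def2-SVP and at B3LYP-D3(BJ)/def2-TZVP.

How often such an estimate holds was counted on some computed cases of the class; for further cases it may hold less often.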